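The forecaster saw only the drawn structures, the list of bonds that change, the level of theory and the medium; no energy, no length and no bond order lay before it. The reaction is `Br[c:7]1[cH:5][cH:1]o[cH:9]1.O=C/[CH:2]=[CH:3]/Cl>>O=C[C@H:2]1[C@@H:9]2O[C@@H:1]([CH:5]=[C:7]2Br)[C@@H:3]1Cl`. In it, partner A is `Br[c:7]1[cH:5][cH:1]o[cH:9]1`, which bears C1, C5, C7 and C9, and partner B is `O=C/[CH:2]=[CH:3]/Cl`, which bears C2 and C3. Partner A is a five-membered ring with one oxygen atom, and C1 and C9 are the two ring carbons joined to that oxygen. C7 carries the bromine and lies next to C9, while C5 lies next to C1. In partner B, C2 carries the aldehyde group and C3 carries the chlorine. Two new bonds are drawn in the product `O=C[C@@H:2]1[C@@H:3](Cl)[C@@H:1]2[CH:5]=[C:7](Br)[C@H:9]1O2`: C1-C3 forms and C9-C2 forms, and the oxygen of partner A ends up as a bridge between C1 and C9. At the transition state the reacting atoms form a ring of six, in the endo arrangement with partner B s-cis.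

On the barrier, the forecaster reasoned that the five-membered ring would give up a stabilisation of its own on adding partner B. It expected the climb to be raised by that cost. The forecaster thought that the aldehyde group on C2 would ease the addition compared with a plain alkene. The chlorine on C3 was expected to undo some of that help through donation from its lone pairs. The bromine on C7 was mistakenly thought to be remote from the bonding carbons, although C7 is joined directly to C9, and should, in the forecaster's view, hamper the ring only slightly. From these considerations the forecaster committed to one value for the barrier in enthalpy.

On the geometry, the forecaster assumed that C2 would carry the greater orbital coefficient (mistakenly, since the aldehyde group puts the greater LUMO coefficient on C3) and would bond tightly at the outset. It therefore expected C9-C2 to be the shorter of the two forming bonds at the saddle point. The forecaster pictured C3 as slower to bond, so that C1-C3 should be the longer one. On the position of the saddle point, the forecaster reasoned that the heat released would be slight and that the ring would lose its stabilisation. It concluded that the saddle point should be central.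

The geometry comes first. The optimised saddle point has C1-C3 measuring 1.87 Å at the transition state. For this bond, the forecast of 2.45 Å for C1-C3 came out 0.58 Å too long. The other contact, between the carbon next to the bromine-bearing C7 and the carbon that bears the aldehyde group, appears with C9-C2 measuring 2.54 Å. The forecast of 2.15 Å for C9-C2 came out 0.39 Å too short. The vibration that carries the system across the saddle point is a single imaginary frequency of 439i cm-1, and of the stretching of the two forming bonds in the imaginary mode, C1-C3 makes up 82%.

How far has each bond come? Here the bond orders are of Wiberg's kind, in the IAO basis, at B3LYP-D3(BJ)/def2-SVP. By this count C1-C3 has covered 61% of the way to its product bond order at the transition state, whereas C9-C2 has covered 26% of the way to its product bond order. Within partner A the calculation finds a C5-C7 bond order of 1.50, and within partner B a C3-C2 bond order of 1.31. In the mean, on average the two forming bonds stand at 44% of their change in bond order. Regarding the place of the saddle point on the path, the blind forecast that the transition state would be central holds: the saddle point is central.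

The energies remain, and their convention is this: barriers are counted from the separated molecules; unless something else is named they are given in enthalpy, in the gas phase, at B3LYP-D3(BJ)/def2-TZVP//B3LYP-D3(BJ)/def2-SVP. Bringing both partners into their shapes at the saddle point has a price, and the 19.2 kcal/mol of electronic energy to distort partner A, the 18.0 kcal/mol of electronic energy to distort partner B and the electronic interaction energy of -22.2 kcal/mol between them add up to the barrier of 15.0 kcal/mol in electronic energy above the separated molecules at B3LYP-D3(BJ)/def2-SVP in the gas phase. The product side is reached with a reaction energy in enthalpy between the separate, relaxed molecules of the two sides at B3LYP-D3(BJ)/def2-TZVP//B3LYP-D3(BJ)/def2-SVP in the gas phase that comes to -2.2 kcal/mol. The height of the saddle point depends on the functional and the basis set: the barrier in enthalpy above the separated molecules in the gas phase, always with the saddle point and the minima on both sides as optimised at B3LYP-D3(BJ)/def2-SVP, comes to 15.5 kcal/mol at B3LYP-D3(BJ)/def2-SVP, 20.3 kcal/mol at M06-2X/def2-TZVP, 12.5 kcal/mol at PBE0-D3(BJ)/def2-SVP, 18.8 kcal/mol at ωB97X-D/def2-SVP and 19.5 kcal/mol at B3LYP-D3(BJ)/def2-TZVP. As to that final value, the blind forecast of 19.0 kcal/mol for the barrier in enthalpy above the separated molecules at B3LYP-D3(BJ)/def2-TZVP//B3LYP-D3(BJ)/def2-SVP in the gas phase came out 0.5 kcal/mol too low, which counts as a hit. For steps of this kind the more reliable ωB97M-V/def2-TZVP puts the reaction energy about 10 kcal/mol lower than B3LYP-D3(BJ)/def2-TZVP does, which would make it about -12 kcal/mol in enthalpy for this step.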